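`c1c(oc(C)c1)-c1[nH]c(nc(-c2[c:5](c(Br)c3c(c2OC)cco3)[O-:8])c1)=S.c1(ccc(cc1)[CH2:2][Br:1])F`

What does C2 look like when O8 and Br1 are both bonded to it, and how high does that arrangement stand? We write the step on the board: `c1c(oc(C)c1)-c1[nH]c(nc(-c2[c:5](c(Br)c3c(c2OC)cco3)[O-:8])c1)=S.c1(ccc(cc1)[CH2:2][Br:1])F>>[c:5]1(c(-c2nc([nH]c(-c3ccc(C)o3)c2)=S)c(c2ccoc2c1Br)OC)[O:8][CH2:2]c1ccc(cc1)F.[Br-:1]`. The step is a halide displacement at carbon by an aryloxide. O8 bears the formal negative charge of the substrate and sits on C5, a ring carbon with a bromine-bearing carbon on one side and, on the other, the carbon carrying the sulfur-bearing heterocycle. In the fluorobenzyl bromide, C2 is a methylene carbon between Br1 and the fluorinated benzene ring. O8-C2 forms and C2-Br1 breaks. That drawing leaves us several questions. How long are these two bonds at the transition state? How close to a straight line do O8, C2 and Br1 stand there? Which partner gives up charge?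

Two lengths frame the picture. The reactant side shows a C2-Br1 length of 1.98 Å in the path's first minimum. The product side shows O8-C2 of length 1.46 Å at the product end of the path. Between those two pictures stands the saddle point, which has 1.97 Å for O8-C2 and 2.59 Å for C2-Br1 at the saddle point. As for the line through C2, the computed structure shows an angle O8-C2-Br1 of 161° at the saddle point.

Now we ask how much of each bond is present. A note for the next numbers: bond orders (Wiberg) and charges stem from GFN2-xTB. At the saddle point we find O8-C2 with a bond order of 0.35 in the transition structure and C2-Br1 with a bond order of 0.41. And the bond joining O8 to the ring? Here the calculation shows C5-O8 with a bond order of 1.31. On the electrons, the substrate has given up charge at the transition state, and the fluorobenzyl bromide has taken up charge at the saddle point.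

That leaves the height of this arrangement. Energies and structures come from OrbMol v2, a neural network potential. For the energy, barriers count from the complex of both partners, as gas-phase free energy (298 K, 1 atm, low modes after Grimme), if nothing else is said. The calculation returns a barrier of 20.3 kcal/mol. The barrier comes from one initial conformer. The potential was built to copy ωB97M-V/def2-TZVPD.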